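Three bonds to track in `O=C(c1ccco1)[N:9]=[S@:6](c1ccccc1)[CH2:5][CH3:1]>>[CH2:1]=[CH2:5].O=C(c1ccco1)[NH:9][S:6]c1ccccc1`: H1-N9 forms, H1-C1 breaks, C5-S6 breaks. The step drawn here, read from left to right, is a syn elimination of a sulfilimine over five centres, the nitrogen taking the beta hydrogen, giving an alkene and a sulfenamide.

Left side, one molecule: the sulfilimine `[CH3:1][CH2:5][S@:6](=[N:9]C(=O)c1ccco1)c1ccccc1`, drawn neutral, with formal charges nowhere. S6 carries three groups: a phenyl ring, an ethyl group bound through C5, and N9, joined to it by a drawn sulfur-nitrogen double bond. Note to self: S6 is a stereocentre in this drawing, with its configuration specified. C1 is the methyl end of the ethyl group, and H1 is one of its three hydrogens. N9 has one further partner, a carbonyl carbon. That carbonyl carbon is attached to a furan ring, a five-membered ring with one oxygen, at the ring carbon next to the ring oxygen.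

Right side, two separate neutral molecules. One is the alkene `[CH2:1]=[CH2:5]`, made of C1 and C5 and their remaining hydrogens: C1-C5 rises to a double bond, and each of the two carbons is now a methylene end. The other is the sulfenamide `O=C([NH:9][S:6]c1ccccc1)c1ccco1`. H1 passes from C1 to N9, whose three partners are now H1, S6 and the carbonyl carbon, and the sulfur-nitrogen bond is drawn single. S6 has two partners here, N9 and the phenyl ring, and its drawn stereocentre is gone. Counting drawn bonds at S6 gives four in the sulfilimine and two in the sulfenamide.

Each reaction energy is taken between the separate, relaxed molecules of the two sides; the energies are electronic, in the gas phase; both levels are run on one set of geometries, from B3LYP-D3(BJ)/def2-SVP. This step's reaction energy is -8.5 kcal/mol at B3LYP/def2-SVP and -1.7 kcal/mol at B3LYP-D3(BJ)/def2-SVP: a shift of +6.8 kcal/mol. In this class, with 39 steps counted, the same change of level shifts the reaction energy by +6.6 kcal/mol in the median, by +5.8 kcal/mol to +9.8 kcal/mol in eight of ten; among those counted, this step lies inside that span. On a further step of the class, the class's rule gives that step's reaction energy at B3LYP-D3(BJ)/def2-SVP as the one at B3LYP/def2-SVP plus 6.6 kcal/mol, with a margin of 3.2 kcal/mol (how far that span reaches from its median); that margin is on the change of level alone. Applied to this step, the rule turns -8.5 kcal/mol into -1.9 kcal/mol (plus 6.6 kcal/mol), against -1.7 kcal/mol at B3LYP-D3(BJ)/def2-SVP, 0.2 kcal/mol away, inside the margin. For steps of this kind the more reliable ωB97M-V/def2-TZVP puts the reaction energy about 4 kcal/mol higher than B3LYP-D3(BJ)/def2-SVP does, which would make it about +2 kcal/mol for this step. In electronic energy the step is therefore uphill, not downhill.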